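What sits at the reacting atoms of this sultine? The reaction as drawn is `COc1ccc([C:2]2=[CH:5][CH2:9][O:6][S@:1](=O)[CH2:3]2)cc1>>COc1ccc([C:2]([CH:5]=[CH2:9])=[CH2:3])cc1.O=[S:1]=[O:6]`.

C2 is a ring carbon that carries the para-methoxyphenyl group, and a double bond joins it to C5, which bears one hydrogen. C9 and C3 are methylene carbons: C9 stands between C5 and O6, and C3 stands between C2 and S1. S1 is the stereocentre of the molecule; besides O6 and C3 it bears an oxygen outside the ring, joined to it by a double bond. The ring has six members: C2, C5, C9, O6, S1 and C3.

As drawn, from left to right, this step is a retro-hetero-Diels-Alder loss of sulfur dioxide from a sultine to a diene.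

Which bonds of the ring are lost? Two single bonds break: C3-S1 and C9-O6. They lie on opposite sides of the ring, with S1 and O6 between them on one side and the four carbons C3, C2, C5 and C9 on the other. The ring therefore comes apart into two molecules.

What is new in each of them? In `O=[S:1]=[O:6]`, O6-S1 rises to a double bond, and S1 now bears two oxygens, each joined by a double bond. In the diene `[CH2:9]=[CH:5][C:2](=[CH2:3])c1ccc(OC)cc1`, C3-C2 rises to a double bond, C5-C9 rises to a double bond, and C2-C5 drops to a single bond. C3 and C9 are now the two methylene ends of the chain.

B3LYP-D3(BJ)/def2-SVP for energies, geometries and harmonic frequencies alike, an ideal gas at 298.15 K and 1 atm; in this class one molecule passes through the saddle point, and barriers count from the reactant at its lowest located minimum. From electronic to Gibbs free energy a barrier adds three changes: zero-point energy, thermal enthalpy, and entropy times minus the temperature. In electronic energy the barrier is 18.4 kcal/mol, in free energy 16.8 kcal/mol: this step's correction comes to -1.6 kcal/mol. Counted over 324 of the class's steps, the correction has a median of -1.9 kcal/mol; the middle four fifths reach from -2.3 kcal/mol to -1.2 kcal/mol; the step told here lies inside that range. The rule to carry over: electronic barrier less 1.9 kcal/mol gives the barrier in free energy, within 0.7 kcal/mol for at least four in five counted steps. Checked on this step itself: 16.5 kcal/mol from the rule, 16.8 kcal/mol from the calculation, a distance of 0.3 kcal/mol, inside the margin.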